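Question: how high is the barrier for the ring closure `COc1ccccc1[C:9](/[CH:6]=[CH:5]\[CH:2]=[CH2:7])=[O:4]>>COc1ccccc1[C:9]1=[CH:6][CH:5]=[CH:2][CH2:7][O:4]1`, and on what does the quoted number depend?

Start from the structures as drawn. In `COc1ccccc1[C:9](/[CH:6]=[CH:5]\[CH:2]=[CH2:7])=[O:4]` the carbonyl carbon C9 carries an ortho-methoxyphenyl ring on one side and the chain C6, C5, C2, C7 on the other, ending in a methylene group at C7. C9 and C2 stand on the same side of the C5-C6 double bond. In the product `COc1ccccc1[C:9]1=[CH:6][CH:5]=[CH:2][CH2:7][O:4]1` the oxygen O4 is joined to C7, so a six-membered ring is closed. The C7-O4 bond forms. C9-O4 drops to a single bond and C6-C9 rises to a double bond. C5-C6 drops to a single bond, C2-C5 rises to a double bond, and C7-C2 drops to a single bond.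

The forecaster reasoned that no isomerisation of the double bond would be needed, only rotation about the flanking single bonds into a coiled arrangement. It expected an easier closure than for an all-carbon triene, since the new carbon-oxygen bond was thought to be polar and helped by an oxygen lone pair. The forecaster assumed that the lowest reactant minimum would be an extended conformer, so that reaching the coiled one should add to the climb. For the reaction energy, the forecaster judged the trade of the carbonyl and one carbon-carbon pi bond for a sigma bond and an enol-ether double bond to be close to even. It expected a slightly favourable balance, since a sigma bond would be won and the aryl group should stabilise the new double bond at C9.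

Now the convention: energies are given in electronic energy at ωB97M-V/def2-TZVP//B3LYP-D3(BJ)/def2-SVP in the gas phase, unless something else is named, and a barrier is counted from the reactant at its lowest located minimum. For the saddle point of this closure the calculation gives a barrier of 22.9 kcal/mol in electronic energy above the reactant at its lowest located minimum at ωB97M-V/def2-TZVP//B3LYP-D3(BJ)/def2-SVP in the gas phase. On the height of the climb: the blind forecast of 23.0 kcal/mol for the barrier in electronic energy above the reactant at its lowest located minimum at ωB97M-V/def2-TZVP//B3LYP-D3(BJ)/def2-SVP in the gas phase lies 0.1 kcal/mol over the calculated value and counts as a hit. Between the two sides lies a reaction energy of -2.3 kcal/mol in electronic energy between the separate, relaxed molecules of the two sides at ωB97M-V/def2-TZVP//B3LYP-D3(BJ)/def2-SVP in the gas phase. The blind forecast of -4.0 kcal/mol for the reaction energy in electronic energy between the separate, relaxed molecules of the two sides at ωB97M-V/def2-TZVP//B3LYP-D3(BJ)/def2-SVP in the gas phase lies 1.7 kcal/mol under the calculated value and counts as a hit.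

The same saddle point can be quoted at other levels: on the geometries optimised at B3LYP-D3(BJ)/def2-SVP, the saddle point's and those of the minima on both sides, the barrier in electronic energy above the reactant at its lowest located minimum in the gas phase comes to 21.8 kcal/mol at B3LYP-D3(BJ)/def2-SVP, 20.5 kcal/mol at PBE0-D3(BJ)/def2-SVP, 23.3 kcal/mol at ωB97X-D/def2-SVP and 22.9 kcal/mol at ωB97M-V/def2-TZVP. As for the shifts, set against B3LYP-D3(BJ)/def2-SVP, PBE0-D3(BJ)/def2-SVP//B3LYP-D3(BJ)/def2-SVP lowers the barrier, counted from the reactant at its lowest located minimum, by 1.3 kcal/mol, both in electronic energy in the gas phase. In turn, set against B3LYP-D3(BJ)/def2-SVP, ωB97X-D/def2-SVP//B3LYP-D3(BJ)/def2-SVP raises the barrier, counted from the reactant at its lowest located minimum, by 1.5 kcal/mol, both in electronic energy in the gas phase.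

The medium comes next. For toluene, going from the gas phase to a conductor-like polarizable continuum model of toluene at B3LYP-D3(BJ)/def2-SVP, in electronic energy, moves the barrier, counted from the reactant at its lowest located minimum, by 0.5 kcal/mol, which counts as about the same, and going from the gas phase to the SMD (solvation model based on density) continuum model of toluene at B3LYP-D3(BJ)/def2-SVP, in electronic energy, moves the barrier, counted from the reactant at its lowest located minimum, by 0.0 kcal/mol, which counts as about the same. For acetonitrile, going from the gas phase to a conductor-like polarizable continuum model of acetonitrile at B3LYP-D3(BJ)/def2-SVP, in electronic energy, moves the barrier, counted from the reactant at its lowest located minimum, by 1.0 kcal/mol, which counts as about the same, and going from the gas phase to the SMD (solvation model based on density) continuum model of acetonitrile at B3LYP-D3(BJ)/def2-SVP, in electronic energy, moves the barrier, counted from the reactant at its lowest located minimum, by 0.2 kcal/mol, which counts as about the same.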